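Drawn as `O=[C:2]=[CH:3]/[CH:1]=[CH:5]\[CH:8]=[CH2:9]>>O=[C:2]1[CH2:9][CH:8]=[CH:5][CH:1]=[CH:3]1`, the step has two reacting atoms: C2 bears the ketene oxygen, and C9 is a methylene end with two hydrogens. C2 is doubly bonded to C3 and C9 to C8, and C3 and C8 each carry one hydrogen. As drawn, from left to right, this step is a six-electron ring closure of a dienylketene to a cyclohexa-2,4-dienone. The reactant, `[CH2:9]=[CH:8]/[CH:5]=[CH:1]\[CH:3]=[C:2]=O`, is an open chain of six carbons, with the C1-C5 double bond drawn cis. The product, `O=[C:2]1[CH:3]=[CH:1][CH:5]=[CH:8][CH2:9]1`, is a six-membered ring with a ketone carbonyl. C2-C9 forms as the new bond on the product side, and C9 becomes a ring methylene between C2 and C8. No bond breaks as drawn. C2-C3, C1-C5 and C8-C9 each drop to a single bond, while C3-C1 and C5-C8 each rise to a double bond. Reaction energies are differences between the reactant and the product, each at its lowest located minimum; one set of geometries, optimised at B3LYP-D3(BJ)/def2-SVP, serves both levels; the comparison is of electronic energies in the gas phase. For this step the calculation gives a reaction energy of -24.8 kcal/mol at B3LYP-D3(BJ)/def2-SVP and of -22.0 kcal/mol at B3LYP-D3(BJ)/def2-TZVP: the reaction energy shifts by +2.8 kcal/mol. Over 127 counted steps of this class, the median shift is +3.3 kcal/mol and eight of ten fall between +2.5 kcal/mol and +4.2 kcal/mol; among those counted, this step lies inside that span. For a further step of this class, the estimate of the reaction energy at B3LYP-D3(BJ)/def2-TZVP is the value at B3LYP-D3(BJ)/def2-SVP plus 3.3 kcal/mol; 0.9 kcal/mol is the margin, that span's farthest reach from its median; what the margin covers is the shift's spread among the counted steps, not the error of either level. This step by the rule: -24.8 kcal/mol plus 3.3 kcal/mol comes to -21.5 kcal/mol, where B3LYP-D3(BJ)/def2-TZVP gives -22.0 kcal/mol; the two values lie 0.5 kcal/mol apart, inside the margin.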